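`O=c1o[cH:3][cH:8][cH:9][cH:1]1.NC(=O)[CH:7]=[CH2:6]>>NC(=O)[C@@H:7]1[C@H:1]2C(=O)O[C@H:3]([CH:8]=[CH:9]2)[CH2:6]1`

`O=c1o[cH:3][cH:8][cH:9][cH:1]1.Cc1ccc([CH:7]=[CH2:6])cc1>>Cc1ccc([C@H:7]2[C@@H:1]3C(=O)O[C@@H:3]([CH:8]=[CH:9]3)[CH2:6]2)cc1`

Read from left to right, both reactions drawn here are of one class: each is a Diels-Alder reaction of a 2-pyrone with an alkene.

The single change between the two structures is the group on C7: a carbamoyl group in the carbamoyl member, a 4-methylphenyl group in the 4-methylphenyl member. The diene is one and the same molecule in both reactions, a six-membered ring of five carbon atoms and one oxygen atom. The ring oxygen is bonded to the carbonyl carbon and to C3, and the chain C3, C8, C9, C1 leads round to the carbonyl carbon again. Its two ring double bonds are drawn at C8-C3 and C1-C9. The partner in each reaction is a terminal alkene with the double bond C7-C6: C6 is a methylene end, and C7 carries one hydrogen and the varied group. Two bonds form, C1-C7 and C3-C6, and no bond breaks. C7-C6, C8-C3 and C1-C9 each drop to a single bond, and C9-C8 rises to a double bond. The varied group thus sits directly on C7, an atom of the new bond C1-C7, and is attached there through the amide carbonyl carbon in the carbamoyl member and through a benzene ring carbon in the 4-methylphenyl member. Each product is a bicyclic lactone with bridgeheads C1 and C3, linked by three bridges: the ester unit, the double bond C9-C8, and the saturated pair C7 and C6, with the varied group still on C7.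

The two barriers have one kind of zero: the separated molecules; no lower barrier is named where the two lie within 1.0 kcal/mol; both kinds of energy are asked on one set of geometries, optimised at B3LYP-D3(BJ)/def2-SVP, with the harmonic frequencies from there; the barriers are told at B3LYP-D3(BJ)/def2-SVP, in the gas phase, all of them; the free energies are for 298.15 K, each molecule taken as an ideal gas at 1 atm; two freely moving molecules have become one body at the saddle point, which trades translation and rotation for vibration, and the free energy counts this trade where the electronic energy does not.

In electronic energy, the carbamoyl member has a barrier of 11.0 kcal/mol and the 4-methylphenyl member one of 13.3 kcal/mol: the carbamoyl member has the lower one, by 2.3 kcal/mol.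

In free energy the barrier is 26.1 kcal/mol for the carbamoyl member and 28.2 kcal/mol for the 4-methylphenyl member; between the two lies a gap of 2.1 kcal/mol, the carbamoyl member being the lower.

Between electronic energy and free energy the two barriers move by +15.1 kcal/mol (the carbamoyl member) and +14.9 kcal/mol (the 4-methylphenyl member); taken as the 4-methylphenyl member's barrier less the carbamoyl member's, the gap is +2.3 kcal/mol in electronic energy and +2.1 kcal/mol in free energy, a move of 0.2 kcal/mol.

Taking the counted pairs of the class together, 178 pairs of 125 reactions, 15.0 kcal/mol is the median size of a barrier's move and 0.4 kcal/mol that of a gap's; eight of ten gaps move by 0.7 kcal/mol or less; among the 128 pairs with a called gap in electronic energy the order is the same in free energy for 116, the other way round for 1 and too close to call for 11; the count holds this pair too.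

For a further pair of this class, the gap in free energy is estimated as the gap in electronic energy, plus or minus 0.7 kcal/mol in eight cases of ten; the barriers themselves move at least twice as far: 15.0 kcal/mol in the median against 0.4 kcal/mol; what is counted is how the change of the kind of energy carries through a pair, not the error of the harmonic treatment.

This pair's own move of the gap, 0.2 kcal/mol, lies within the 0.7 kcal/mol of eight in ten; and the order stands: the lower barrier is the carbamoyl member's in electronic energy and in free energy.

How often such an estimate holds was counted on some computed cases of the class; for further cases it may hold less often.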